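I begin with the drawing: `Fc1ccc([C@@H](NC(c2[c:7]([O-:8])c3c(nc(cc3)C)cc2)=O)C)cc1.[CH3:4][Cl:3]>>c1c2c(nc(C)c1)ccc([c:7]2[O:8][CH3:4])C(=O)N[C@H](c1ccc(cc1)F)C.[Cl-:3]`. The negative charge sits on O8. O8 is bonded to C7, a ring carbon. One neighbour of C7 carries the amide group, and the other is a ring-fusion carbon. The neighbouring ring holds a nitrogen atom and a methyl group. On the other side, C4 is a methyl carbon with three hydrogens and Cl3 on it. I commit to the bonds now. O8-C4 forms. C4-Cl3 breaks.

The drawing shows an SN2 attack on an alkyl halide by an aryloxide.

That leaves me with four questions. How long are these two bonds at the transition state? What are their bond orders there? Which partner gives up electrons? How high is the barrier?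

I take the lengths now. The reactant has a C4-Cl3 separation of 1.80 Å at the path's start. The product has an O8-C4 length of 1.45 Å at the end of the path. The saddle point shows O8-C4 measuring 1.87 Å and C4-Cl3 at 2.37 Å at the saddle point.

Next I want the bond orders. For these, GFN2-xTB supplied charges and Wiberg bond orders. The saddle point has O8-C4 with a bond order of 0.49 in the transition structure and C4-Cl3 with a bond order of 0.37. I also note C7-O8 with a bond order of 1.21.

Now the charge. In the calculation, the substrate has given up charge at the transition state, and the chloromethane has taken up charge at the saddle point.

That leaves the height. The source of the energies and coordinates is OrbMol v2, which is a neural network potential. For this energy, gas-phase electronic energy is meant, measured from the partners' complex, unless noted. I write it down: the step has a barrier of 23.4 kcal/mol. The barrier comes from one initial conformer. The potential aims to copy ωB97M-V/def2-TZVPD.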